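I start with what is drawn. The reactant is `CC/[CH:1]=[CH:8]\[O:9][CH2:6][CH:7]=[CH2:5]`. An ethyl group sits on C1. C1 is doubly bonded to C8, and C8 carries the oxygen O9. O9 is bonded to the methylene carbon C6. C6 is bonded to C7, and C7 is doubly bonded to the terminal methylene C5. C5 carries two hydrogens and no substituent.

Now I count along the chain. C1, C8, O9, C6, C7, C5: six atoms in a row, with a double bond at each end. The two ends are C1 and C5. I settle the bond changes next. C1-C5 forms. O9-C6 breaks. C8-O9 rises to a double bond, and C6-C7 rises to a double bond. C1-C8 drops to a single bond, and C7-C5 drops to a single bond. The product is `CC[C@@H:1]([CH2:5][CH:7]=[CH2:6])[CH:8]=[O:9]`, with an aldehyde at C8 and a terminal double bond between C7 and C6. C1 is now a stereocentre that still carries the ethyl group.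

Where is the fork? The bonds that change are the same on both paths. The product side is the same drawn structure too. The paths go by two names: the reacting atoms form a ring of six atoms at the transition state, chair on one path and boat on the other.

What should that difference do to the energy? The forecaster reasoned that the chair would stagger the forming and breaking bonds across the ring. The forecaster thought that the boat would force C8 and C7 into near-eclipsing. The forecaster expected that the ethyl group would lean toward the allyl fragment in the boat and add a small penalty. The forecaster judged that the unsubstituted allyl end would offer nothing to counteract the preference. The forecaster expected that the chair path would have the lower barrier. It also expected that the gap would come out a bit above that of the bare parent.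

Now to the calculation. What follows is electronic energy at ωB97M-V/def2-TZVP on geometries from B3LYP-D3(BJ)/def2-SVP in the gas phase wherever nothing else is named, with each barrier counted from the reactant at its lowest located minimum. On the two barriers, the blind forecast that the chair path would have the lower barrier holds: the barrier in electronic energy above the reactant at its lowest located minimum at ωB97M-V/def2-TZVP//B3LYP-D3(BJ)/def2-SVP in the gas phase on the boat path, 36.3 kcal/mol, is higher than that on the chair path, 31.0 kcal/mol. The blind forecast of 6.0 kcal/mol for the gap by which the chair path would lie below the other, both barriers taken in electronic energy above the reactant at its lowest located minimum at ωB97M-V/def2-TZVP//B3LYP-D3(BJ)/def2-SVP in the gas phase, came out 0.7 kcal/mol too large, which counts as a hit.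

I put the two paths against each other once more. In the calculation, the barrier in electronic energy above the reactant at its lowest located minimum at ωB97M-V/def2-TZVP//B3LYP-D3(BJ)/def2-SVP in the gas phase of the chair path lies 5.3 kcal/mol below that of the boat path. The chair path is favoured over the boat path, of the paths computed.

Does the product side separate the two paths? The reaction energy in electronic energy between the separate, relaxed molecules of the two sides at ωB97M-V/def2-TZVP//B3LYP-D3(BJ)/def2-SVP in the gas phase on the boat path, -19.0 kcal/mol, and that on the chair path, -19.0 kcal/mol, are about the same.

Next I open up the two transition states. Charges are IAO charges and bond orders are Wiberg bond orders in the IAO basis, at B3LYP-D3(BJ)/def2-SVP. Where on the path do they stand? The transition state is central in both paths. What do they share? The two paths are about the same in the mean share of their change in bond order that the two forming and breaking bonds have made, the charge on C1, the charge on O9, the charge on C6 and the charge on C5, all at the transition state.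

Now I ask how evenly the bonds change. The synchronicity at the chair transition state, 0.71, is larger than that at the boat transition state, 0.61.

Then one question on the bond that forms and the bond that breaks. Which has moved further? I take the chair path here: at the chair transition state, O9-C6 is further along than C1-C5. Now the boat path: O9-C6 is further along than C1-C5 at the boat transition state.

I finish on a second pair of barriers: the barrier in electronic energy above the reactant at its lowest located minimum at B3LYP-D3(BJ)/def2-SVP in the gas phase on the boat path, 30.1 kcal/mol, is higher than that on the chair path, 25.9 kcal/mol.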